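The question is which bonds change in `O=[C:5]=[CH:3]F.C1COC(C[CH:9]=[O:2])O1>>O=[C:5]1[C@H:3](F)[C@@H:9](CC2OCCO2)[O:2]1`, and how high the barrier of this step stands.

Two bonds have to be made, C3-C9 and C5-O2, and none is broken outright; C3-C5 drops to a single bond and C9-O2 drops to a single bond. The partner holding C3 and C5 is a ketene. C5 is the central carbon of its cumulated chain, doubly bonded to a terminal oxygen on one side and to C3 on the other, and C3 carries one fluorine and one hydrogen. The other partner is an aldehyde. C9 is its carbonyl carbon, doubly bonded to O2, and it carries one hydrogen and a methylene group. That methylene group leads to the acetal carbon of a dioxolane ring, which has five atoms, two of them oxygen. The dioxolane ring passes through the step unchanged, and all four bonds that change lie among C3, C5, C9 and O2.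

Each new bond joins one atom of the ketene to one atom of the aldehyde: C3-C9 links carbon to carbon, and C5-O2 links carbon to oxygen. Walking round the product gives the sequence C3, C9, O2, C5 and back to C3. The product as drawn is a beta-lactone, and its ring has four atoms. The double bond between C5 and the terminal oxygen stays as drawn and is now the carbonyl group of the lactone, while O2 becomes the ring oxygen. C3 keeps its fluorine and its hydrogen, and C9 keeps its hydrogen and the side chain with the dioxolane ring. C3 and C9 are stereocentres in the product as drawn, and neither is one in the reactants. No structure here bears a formal charge. What remains is the height of the saddle point on the way from the complex of the two partners to the lactone.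

Energies are electronic, at B3LYP-D3(BJ)/def2-SVP; the barrier is counted from the complex of the two partners; each number in a solvent rests on single points at the gas-phase geometries and is set against the gas phase; 0.5 kcal/mol or less counts as about the same. For the saddle point of this step, the calculation gives a barrier of 13.3 kcal/mol in the gas phase. In acetonitrile the conductor-like model lowers the barrier by 1.9 kcal/mol and SMD lowers it by 2.5 kcal/mol. In toluene the conductor-like model lowers the barrier by 1.0 kcal/mol and SMD lowers it by 1.3 kcal/mol. Of the two solvents in the conductor-like model, acetonitrile gives the lower barrier, by 0.9 kcal/mol. By charge is meant the IAO charge. The labelled atoms are, as drawn, C3 and C5 of the ketene and C9 and O2 of the aldehyde; C3-C9 and C5-O2 form at them, and C3-C5 and C9-O2 each drop to a single bond. The labelled atoms bear 0.11 e less charge, whatever its sign, at the transition state than at the reactant end of the path. In every 100 steps computed alike whose labelled atoms bear over 0.10 e less charge, signs aside, at the transition state, acetonitrile in the conductor-like model lowers the barrier in 31, raises it in 34 and leaves it about the same in 35: this step belongs to the 31 with the lower barrier; in SMD acetonitrile lowers this step's barrier.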